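What did the forecaster have in hand? Only the drawn structures, `C[C:6]1([OH:9])CCC[CH2:3]1` and `[CH3:3]CCC[C:6](C)=[O:9]`, the bonds that change, and the method to be used. No energy, no length and no bond order lay before it. The drawing shows a ring of five carbons that carries a methyl group and a hydroxyl group on C6. In the product that ring is open and C6 is a ketone carbon. To get there, O9-H9 breaks, C6-C3 breaks, and C3-H9 forms.

The forecaster reasoned that only H9, O9, C6 and C3 take part, so that the transition state would be a ring of four atoms. It reasoned that a hydrogen shift through so tight a ring would be geometrically awkward and should carry a very large barrier. The forecaster thought that the methyl group on C6 might help somewhat by steadying positive character at that carbon. For the geometry, it expected the hydrogen to sit roughly midway between oxygen and carbon, with both of its bonds stretched. The forming bond to C3 was expected to be the longer of the two, since the forecaster judged carbon the weaker acceptor at that stage. It pictured the carbon-carbon bond as further gone than the hydrogen transfer, and on balance it expected a central transition state.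

What has to be known first is where the hydrogen sits at the saddle point. The bond to oxygen starts with an O9-H9 distance of 0.97 Å at the reactant end of the path, and the optimised saddle point has an O9-H9 distance of 1.30 Å at the transition state. On this bond, the forecast of 1.30 Å for O9-H9 came out exactly right, which counts as a hit. How close has H9 come to its new partner? The same structure shows a C3-H9 distance of 1.43 Å, to be set against a C3-H9 distance of 1.10 Å at the product end of the path. The blind forecast of 1.45 Å for C3-H9 at the transition state came out 0.02 Å too long, which counts as a hit. The ring bond remains to be asked about: it goes from a C6-C3 distance of 1.54 Å at the reactant end of the path to a C6-C3 distance of 2.05 Å at the transition state.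

Is this structure really the top of a hydrogen transfer? It has a single imaginary frequency of 2151i cm-1. Within that mode, C3-H9 makes up 56% of the stretching of the three forming and breaking bonds in the imaginary mode, and O9-H9 makes up 44% of the stretching of the three forming and breaking bonds in the imaginary mode.

Lengths alone do not say how much bonding is left, and for that a definition is needed: the charges are IAO charges and the bond orders are of Wiberg's kind, in the IAO basis, at B3LYP-D3(BJ)/def2-SVP. By that measure O9-H9 stands at 69% of its change in bond order at the transition state, while C6-C3 stands at 57% of its change in bond order. For the new bond, C3-H9 stands at 28% of its change in bond order. Does the carbon-oxygen bond already respond? The analysis finds C6-O9 with a bond order of 1.14. Where does the charge go? On the receiving carbon the calculation has C3 with a charge of -0.26 e at the reactant end of the path and C3 with a charge of -0.43 e at the transition state. One figure gathers the three bonds: on average the three forming and breaking bonds stand at 51% of their change in bond order. As to where the saddle point lies along the way, the blind forecast that the transition state would be central holds: the saddle point is central.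

The remaining question is how high this four-atom ring stands, and an energy needs its convention: the level is ωB97M-V/def2-TZVP//B3LYP-D3(BJ)/def2-SVP in the gas phase and the energies are given in electronic energy, unless something else is named; a barrier is counted from the minimum at the reactant end of the path. The two ends of the path are separated by a reaction energy of 2.4 kcal/mol in electronic energy between the minima at the two ends of the path at ωB97M-V/def2-TZVP//B3LYP-D3(BJ)/def2-SVP in the gas phase. The climb comes out as a barrier in electronic energy above the minimum at the reactant end of the path at ωB97M-V/def2-TZVP//B3LYP-D3(BJ)/def2-SVP in the gas phase that comes to 79.9 kcal/mol. Concerning that height, the blind forecast of 78.0 kcal/mol for the barrier in electronic energy above the minimum at the reactant end of the path at ωB97M-V/def2-TZVP//B3LYP-D3(BJ)/def2-SVP in the gas phase came out 1.9 kcal/mol too low, which counts as a hit.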